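In `N#C[C:7]1(C#N)[CH2:4][N:2]1c1ccc(-c2ccccn2)cc1>>N#C[C-:7](C#N)[N+:2](c1ccc(-c2ccccn2)cc1)=[CH2:4]`, C7-C4 breaks, no pair of atoms becomes newly bonded, and N2-C4 rises to a double bond. One molecule goes in and one comes out, with the same atoms in both. The reactant holds a three-membered ring of one nitrogen and two carbons, and it carries no formal charge. The atoms of this ring are N2, C4 and C7. C4 is a methylene carbon: besides its two ring bonds it carries two hydrogens. C7 carries no hydrogen, and two cyano groups sit on it. N2 bears an aryl group, a benzene ring attached through one of its carbons. At the para position of that benzene ring sits a pyridine ring, attached through the carbon next to the pyridine nitrogen. The product has lost the three-membered ring and is open at that site, with N2 standing between C4 and C7. C4 is now a methylene end doubly bonded to N2. N2 now bears a formal positive charge, and C7 bears a formal negative charge. The two formal charges cancel, and the product is neutral overall.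

As drawn, this reaction is a ring opening of an aziridine to an azomethine ylide; a card (a summary in numbers, counted over reactions of one class) of that class is counted over 49 such reactions that we have computed ourselves; without exception they start from an aziridine-2,2-dicarbonitrile with an aryl or hetaryl group on nitrogen. Measured from the minimum at the reactant end of the path, every barrier here is an electronic energy at ωB97M-V/def2-TZVP//B3LYP-D3(BJ)/def2-SVP in the gas phase. Half of the card's barriers lie under 32.6 kcal/mol, half over it; the middle eight tenths reach from 32.1 kcal/mol to 33.5 kcal/mol. With each member left out in turn, the median of the others misses its barrier by 0.6 kcal/mol on the mean and comes within two kcal/mol for 98% of them. For this reaction, left out of the count, the card says 32.6 kcal/mol. Computed for this reaction itself, the barrier is 32.3 kcal/mol. Of the card's barriers eight in ten fill a range, and this one lies inside it. The estimate stands 0.3 kcal/mol too high, which is smaller than the 0.6 kcal/mol that the card errs by on the mean. At the saddle point, eight of ten of the card's reactions show C7-C4 at 2.00 Å to 2.02 Å; estimate 2.01 Å, calculation 2.00 Å.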